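`COc1ccc([N:1]=[N+:8]=[N-:6])cc1.O=C[CH:9]=[CH2:5]`

The drawn structures say a good deal about the reacting atoms in this case. On one partner, N1 sits directly on a benzene ring, and a methoxy group stands para to it on that ring. N1 is joined through N8, which carries the formal positive charge, to the terminal N6, which carries the formal negative charge. On the other partner, C5 is a methylene end, while C9 bears one hydrogen and the formyl group, whose carbon is joined directly to C9. The reaction as drawn is `COc1ccc([N:1]=[N+:8]=[N-:6])cc1.O=C[CH:9]=[CH2:5]>>COc1ccc([N:1]2[N:8]=[N:6][C@H:9](C=O)[CH2:5]2)cc1`.

As drawn, from left to right, this step is a 1,3-dipolar cycloaddition of an azide to an alkene.

Two bonds form, N1-C5 and N6-C9. The drawing thus pairs the nitrogen that bears the benzene ring with the methylene end, and the terminal nitrogen with the carbon that bears the formyl group. The product has a ring of five atoms, made up of N1, N8, N6, C9 and C5, and the formal charges on N8 and N6 are gone. C5-C9 drops to a single bond, and N1-N8 drops to a single bond as well. The benzene ring, the methoxy group and the formyl group all stay in place as substituents, with the formyl group on C9 and the benzene ring on N1.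

The structures leave open where the transition state lies on the path, how high it stands and how far the bond changes have come there. For what comes next, here the level is B3LYP-D3(BJ)/def2-SVP in the gas phase, energies are told in electronic energy and a barrier is measured from the complex of the two partners, save where something else is named; by bond order is meant the Wiberg bond order in the IAO basis, by charge the IAO charge.

Take the pair N1 and C5 and the pair N6 and C9: at 2% of the stretch of the path in which the bonds change, the electronic energy at B3LYP-D3(BJ)/def2-SVP in the gas phase is 6.9 kcal/mol above the complex of the two partners, with N1-C5 at 2.49 Å (bond order 0.08), N6-C9 at 2.74 Å (0.04).

Where on the path does the transition state lie? The transition state comes at 45% of the stretch of the path in which the bonds change.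

How high does it stand? The calculation gives a barrier of 16.0 kcal/mol in electronic energy above the complex of the two partners at B3LYP-D3(BJ)/def2-SVP in the gas phase, beside a barrier of 19.2 kcal/mol in electronic energy above the complex of the two partners at ωB97M-V/def2-TZVP//B3LYP-D3(BJ)/def2-SVP in the gas phase.

How far have the bond changes come there? Judged by how far the bond changes have come at the transition state, 36% on average (under 40% early, over 60% late), the transition state is early; the per cent of the stretch says where it lies on the way, which is another measure.

In the optimised transition state, the carbonyl group on C9 is s-cis, with its oxygen on the same side of its bond to C9 as the double bond C5-C9. Along the path the bonds change in one stage.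

Look again at N1-C5 and N6-C9: at 51% of the stretch of the path in which the bonds change, the electronic energy at B3LYP-D3(BJ)/def2-SVP in the gas phase is 15.5 kcal/mol above the complex of the two partners, with N1-C5 at 1.95 Å (bond order 0.49), N6-C9 at 2.19 Å (0.38).

The path goes on beyond the point at 51% of that stretch: the energy there is still 34.9 kcal/mol above the minimum at the product end of the path. The step has a reaction energy of -19.4 kcal/mol in electronic energy between the minima at the two ends of the path at B3LYP-D3(BJ)/def2-SVP in the gas phase.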